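For the step `O/N=C/c1c([c:4]c(-n2ccc(c2)C(=O)c2ccccc2)cc1)OC[CH:5]=[CH2:9]>>C(=O)(c1ccccc1)c1ccn(-c2ccc(/C=N/O)c3[c:4]2[CH2:9][CH:5]CO3)c1`, which bonds change, how long are they at the transition state, and how large is the barrier?

C9-C4 has to form, and it is the one bond drawn as forming; no bond is drawn as breaking. C9-C5, the double bond of the allyl group, drops to a single bond. As drawn, the step is a six-membered ring closure by an aryl radical on an allyl group. C4 is the ring carbon that carries no hydrogen in the reactant. It stands between two substituted ring carbons: one bears the allyl oxygen, the other the nitrogen of a five-membered ring with a benzoyl group. The oxime group sits on the other side of the oxygen-bearing carbon. C9 is the terminal methylene carbon of the allyl group, and C5 is its inner carbon, joined to the methylene next to oxygen. The tether thus runs from C4 through the neighbouring ring carbon, the oxygen and that methylene to C5, so a bond from C4 to C9 closes the ring. In the product, C5 carries the unpaired electron, as drawn, and C9 is a methylene bridging C4 and C5.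

How far apart are C9 and C4 at the saddle point, and how long is the double bond there? The optimised structure has C9-C4 at 2.31 Å in the transition state and a C9-C5 distance of 1.34 Å in the transition state. The open reactant has a C9-C5 separation of 1.32 Å at the reactant end of the path. The closed ring has C9-C4 of length 1.51 Å at the end of the path and a C9-C5 distance of 1.48 Å at the path's product end.

How large is the barrier, and where does the step finish? For the energies, barriers count from the minimum at the start of the path, in gas-phase electronic energy. Both geometries and energies stem from OrbMol v2, a neural network potential. The calculation gives this closure a 5.8 kcal/mol barrier. The step comes out with a reaction energy of -38.7 kcal/mol, between the path's two minima. A single starting conformer underlies the barrier. The potential was built to copy ωB97M-V/def2-TZVPD.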